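Let us start with the two molecules on the board, `Clc1ccccc1[N:8]=[N+:7]=[N-:5]` and `C/[CH:4]=[CH:6]\[N+](=O)[O-]`. In the azide, N7 stands between N5 and N8; N5 is the terminal nitrogen and N8 carries the chlorophenyl ring. In the alkene, C4 carries the methyl group, C6 carries the nitro group, and a double bond joins them. Both paths begin from this one pair of molecules, and on both the azide adds across C4-C6 and closes a five-membered ring. What differs is the pairing of the ends: which nitrogen meets which carbon.

One pairing is the nitro-bearing carbon at substituted nitrogen path, drawn as `Clc1ccccc1[N:8]=[N+:7]=[N-:5].C/[CH:4]=[CH:6]\[N+](=O)[O-]>>C[C@@H:4]1[N:5]=[N:7][N:8](c2ccccc2Cl)[C@@H:6]1[N+](=O)[O-]`. Here N8-C6 forms and N5-C4 forms, and the ring is `C[C@@H:4]1[N:5]=[N:7][N:8](c2ccccc2Cl)[C@@H:6]1[N+](=O)[O-]`, where the nitrogen with the chlorophenyl ring is bonded to the carbon with the nitro group. The other pairing is the nitro-bearing carbon at terminal nitrogen path. Here N8-C4 forms and N5-C6 forms, and the ring is `C[C@H:4]1[C@@H:6]([N+](=O)[O-])[N:5]=[N:7][N:8]1c1ccccc1Cl`, where that same nitrogen is bonded to the carbon with the methyl group. On both paths C4-C6 and N7-N8 each drop to a single bond.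

That leaves us some open questions. How far has each new bond come at each transition state? What barrier does each path have? Do the two new bonds of a path keep pace with each other?

Take the pairing of N8 with C6. The optimised structure has N8-C6 at 2.15 Å and N5-C4 at 1.97 Å at the transition state of the nitro-bearing carbon at substituted nitrogen path. To follow progress we need a scale, and here bond orders are Wiberg bond orders in the IAO basis, at B3LYP-D3(BJ)/def2-SVP. On that scale, N8-C6 has covered 31% of the way to its product bond order at the transition state of the nitro-bearing carbon at substituted nitrogen path, and N5-C4 has covered 47% of the way to its product bond order.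

Now the pairing of N8 with C4. This saddle point shows N8-C4 at 2.07 Å and N5-C6 at 2.13 Å at the transition state of the nitro-bearing carbon at terminal nitrogen path. Its progress reads differently: N8-C4 has covered 39% of the way to its product bond order, while N5-C6 has covered 36% of the way to its product bond order.

We can turn to the heights of the two saddle points. What follows is electronic energy at ωB97M-V/def2-TZVP on geometries from B3LYP-D3(BJ)/def2-SVP in the gas phase, with each barrier counted from the separated molecules, wherever nothing else is named. Setting the two paths side by side, from the nitro-bearing carbon at substituted nitrogen path to the nitro-bearing carbon at terminal nitrogen path the barrier in electronic energy above the separated molecules at ωB97M-V/def2-TZVP//B3LYP-D3(BJ)/def2-SVP in the gas phase goes down by 1.5 kcal/mol, from 16.2 kcal/mol to 14.7 kcal/mol. In the calculation, the nitro-bearing carbon at terminal nitrogen path is favoured over the nitro-bearing carbon at substituted nitrogen path, of the paths computed.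

What, then, tells the two transition states apart? Let us go one question at a time. Which forming bond is the shorter on each path? For the pairing of N8 with C6, N5-C4 at the transition state of the nitro-bearing carbon at substituted nitrogen path, 1.97 Å, is shorter than N8-C6, 2.15 Å. In terms of progress, at the transition state of the nitro-bearing carbon at substituted nitrogen path, N5-C4 is further along than N8-C6. For the pairing of N8 with C4, N8-C4 at the transition state of the nitro-bearing carbon at terminal nitrogen path, 2.07 Å, is shorter than N5-C6, 2.13 Å. Its progress gives a second answer: at the transition state of the nitro-bearing carbon at terminal nitrogen path, N8-C4 and N5-C6 are about equally far along.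

Where do the saddle points stand along their paths? In the calculation, the transition state is early in both paths.

And what of the two rings at the end of the paths? For these, the reaction energy in electronic energy between the separate, relaxed molecules of the two sides at ωB97M-V/def2-TZVP//B3LYP-D3(BJ)/def2-SVP in the gas phase on the nitro-bearing carbon at substituted nitrogen path, -36.6 kcal/mol, is lower than that on the nitro-bearing carbon at terminal nitrogen path, -31.9 kcal/mol.

One comparison remains for the board. The barrier in electronic energy above the separated molecules at B3LYP-D3(BJ)/def2-SVP in the gas phase on the nitro-bearing carbon at substituted nitrogen path, 10.3 kcal/mol, and that on the nitro-bearing carbon at terminal nitrogen path, 10.3 kcal/mol, are about the same.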